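In `COC/[CH:9]=[CH:5]/[CH:2]=[CH2:4].FC[CH:6]=[O:3]>>COC[C@@H:9]1[CH:5]=[CH:2][CH2:4][O:3][C@@H:6]1CF` two bonds have to be made, C9-C6 and C4-O3. C6-O3, C9-C5 and C2-C4 each drop to a single bond, and C5-C2 rises to a double bond. The methoxymethyl group rides along on C9 and the fluoromethyl group on C6. The product `COC[C@@H:9]1[CH:5]=[CH:2][CH2:4][O:3][C@@H:6]1CF` is a ring of six atoms that holds one oxygen, O3, with its remaining double bond between C5 and C2. The step drawn here, read from left to right, is a hetero-Diels-Alder reaction of a diene with a heterodienophile. In the calculation the transition state is endo, and the reacting atoms form a ring of six atoms there.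

Before I plan around this step, I want to know a few things. How high is the barrier? Which of the numbers that can be quoted for one saddle point belongs in the notebook? How far apart do they lie? And does each correction push the number the same way?

To fix the terms, unless something else is named, barriers are counted from the separated molecules and given in electronic energy, in the gas phase, at ωB97M-V/def2-TZVP//B3LYP-D3(BJ)/def2-SVP. On that footing the calculation gives a 22.3 kcal/mol barrier at ωB97M-V/def2-TZVP//B3LYP-D3(BJ)/def2-SVP in the gas phase, in electronic energy, above the separated molecules.

Zero-point energy is the first correction to bring in. Going from electronic energy to electronic energy with zero-point energy at B3LYP-D3(BJ)/def2-SVP in the gas phase raises the barrier, counted from the separated molecules, by 2.8 kcal/mol. That leaves a 25.1 kcal/mol barrier at ωB97M-V/def2-TZVP//B3LYP-D3(BJ)/def2-SVP in the gas phase, in electronic energy with zero-point energy, above the separated molecules. Enthalpy comes next, and going from electronic energy to enthalpy at B3LYP-D3(BJ)/def2-SVP in the gas phase raises the barrier, counted from the separated molecules, by 1.5 kcal/mol. Here the calculation has a 23.8 kcal/mol barrier at ωB97M-V/def2-TZVP//B3LYP-D3(BJ)/def2-SVP in the gas phase, in enthalpy, above the separated molecules.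

For planning a reaction, the kind of energy I care about is free energy. The free energy of activation is the difference in free energy between the transition state and the starting molecules, the quantity a rate is tied to. Going from electronic energy to free energy (harmonic, 1 atm) at B3LYP-D3(BJ)/def2-SVP in the gas phase raises the barrier, counted from the separated molecules, by 16.4 kcal/mol. The harmonic treatment ends at a 38.7 kcal/mol barrier at ωB97M-V/def2-TZVP//B3LYP-D3(BJ)/def2-SVP in the gas phase, in free energy (harmonic, 1 atm), above the separated molecules. Handling the low modes after Grimme is the next choice on this route, and the calculation arrives at a 39.2 kcal/mol barrier at ωB97M-V/def2-TZVP//B3LYP-D3(BJ)/def2-SVP in the gas phase, in free energy (low modes after Grimme, 1 atm), above the separated molecules. Going from electronic energy to free energy (low modes after Grimme, 1 atm) at B3LYP-D3(BJ)/def2-SVP in the gas phase raises the barrier, counted from the separated molecules, by 16.9 kcal/mol.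

The last choice is the standard state. Taken at the other standard state, the harmonic treatment comes to a 36.8 kcal/mol barrier at ωB97M-V/def2-TZVP//B3LYP-D3(BJ)/def2-SVP in the gas phase, in free energy (harmonic, 1 M), above the separated molecules. The low-mode treatment comes to a 37.3 kcal/mol barrier at ωB97M-V/def2-TZVP//B3LYP-D3(BJ)/def2-SVP in the gas phase, in free energy (low modes after Grimme, 1 M), above the separated molecules.

Where does the step lead? The step shows a reaction energy of -22.0 kcal/mol at B3LYP-D3(BJ)/def2-SVP in the gas phase, in electronic energy, between the minima at the two ends of the path. The step has a reaction energy of -23.7 kcal/mol at ωB97M-V/def2-TZVP//B3LYP-D3(BJ)/def2-SVP in the gas phase, in electronic energy, between the minima at the two ends of the path.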